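Notes to self on the hydrogen shift in `O=c1[nH]cco1`. What the forecaster could see: the two drawn structures, the list of bonds that change, the method and the medium. What it could not see: any energy, any length, any bond order from the calculation.

The step as drawn is `O=c1o[cH:5][cH:6][nH:9]1>>O=C1O[CH2:5][C-:6]=[NH+:9]1`. The ring has five atoms. C6 sits next to the ring nitrogen N9 and carries H6. C5 sits next to the ring oxygen. H6 moves from one carbon to its neighbour: C5-H6 forms and C6-H6 breaks. In the product `O=C1[NH+:9]=[C-:6][CH2:5]O1`, C5 is a methylene carbon, C6 is drawn with a negative formal charge and N9 with a positive one. C6-C5 drops to a single bond, and N9-C6 rises to a double bond. The reacting atoms C5, C6 and H6 make a ring of three atoms at the saddle point.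

Now the forecast. The forecaster reasoned that the reactant is a conjugated ring in which the nitrogen lone pair, the carbon-carbon double bond and the carbonyl group share one system. The forecaster reasoned that the product would give this conjugation up. It reasoned that the receiving carbon would become saturated and that the charges would be separated. The forecaster concluded that the product should lie a long way above the reactant. The forecaster pictured the transition state as a three-centre bridge that would get little help from any lone pair on the receiving carbon. From these two points it expected a very high barrier. The forecaster argued that a step costing so much energy should have a transition state that looks like the product. It therefore expected a late transition state, with the hydrogen bridging both carbons but leaning toward the receiving carbon. The forming bond was expected to be the shorter of the two and the breaking bond the longer.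

Next, what the calculation gives, geometry before energy. The starting point has C6-H6 at 1.09 Å at the reactant end of the path, and the path finishes with C5-H6 at 1.10 Å at the product end of the path. In between, the path has a single stage. At the saddle point, C5-H6 at the transition state, 1.33 Å, and C6-H6, 1.35 Å, are about the same.

A convention for what comes next: the charges are IAO charges and the bond orders are of Wiberg's kind, in the IAO basis, at B3LYP-D3(BJ)/def2-SVP. For the migrating hydrogen the calculation gives a C5-H6 bond order of 0.45 at the transition state and a C6-H6 bond order of 0.43. The ring bonds beside it show a C6-C5 bond order of 1.36 and an N9-C6 bond order of 1.21. How far along is the exchange? By the calculation, C5-H6 has covered 49% of the way to its product bond order, and C6-H6 has covered 55% of the way to its product bond order. As a single figure, on average the two forming and breaking bonds stand at 52% of their change in bond order.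

Charges, to keep track of where the electron pair goes. C6 starts with a charge of -0.11 e on C6 at the reactant end of the path, and H6 with a charge of 0.17 e on H6. The saddle point has a charge of -0.23 e on C6 at the transition state and a charge of 0.21 e on H6. For C5 the calculation gives a charge of 0.00 e on C5 at the reactant end of the path, then a charge of 0.02 e on C5 at the transition state.

Now the energies, with the convention stated once: unless something else is named, an energy here is an electronic energy at ωB97M-V/def2-TZVP on geometries from B3LYP-D3(BJ)/def2-SVP in the gas phase, and a barrier is counted from the minimum at the reactant end of the path. The calculation gives a 55.5 kcal/mol barrier in electronic energy above the minimum at the reactant end of the path at ωB97M-V/def2-TZVP//B3LYP-D3(BJ)/def2-SVP in the gas phase. For the whole step it gives a reaction energy of 31.4 kcal/mol in electronic energy between the minima at the two ends of the path at ωB97M-V/def2-TZVP//B3LYP-D3(BJ)/def2-SVP in the gas phase.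

Verdicts, item by item. On the height of the climb: the blind forecast of 72.0 kcal/mol for the barrier in electronic energy above the minimum at the reactant end of the path at ωB97M-V/def2-TZVP//B3LYP-D3(BJ)/def2-SVP in the gas phase came out 16.5 kcal/mol too high. On the look of the saddle point: the blind forecast that the transition state would be late does not hold: this is a central transition state. On the forming bond: the blind forecast of 1.28 Å for C5-H6 at the transition state came out 0.05 Å too short, which counts as a hit. On the breaking bond: the forecast of 1.38 Å for C6-H6 came out 0.03 Å too long, which counts as a hit.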